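How high is the barrier of this step, `CO[C:4]([CH:3]=[CH2:6])=[CH2:5].C[C:8](C=O)=[CH2:1]>>CO[C:4]1=[CH:3][CH2:6][C@:8](C)(C=O)[CH2:1][CH2:5]1`, and how much does the number depend on the level of theory?

Start with the bonds. Two bonds form, C6-C8 and C5-C1. Three drawn double bonds give way: C6-C3 drops to a single bond, C4-C5 drops to a single bond and C8-C1 drops to a single bond. Meanwhile C3-C4 rises to a double bond. As drawn, from left to right, this step is a Diels-Alder reaction.

Now read the partners. In `[CH2:6]=[CH:3][C:4](=[CH2:5])OC`, C5 and C6 are the two methylene ends, and C4 carries the methoxy group. In `[CH2:1]=[C:8](C)C=O`, C1 is the methylene end, and C8 carries a methyl group and a formyl group. These groups stay in place in the six-membered ring of `COC1=CC[C@](C)(C=O)CC1`.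

At the saddle point, the reacting atoms form a ring of six atoms, and the arrangement is exo, with formyl as the reference group. That saddle point and the minima on both sides were optimised at B3LYP-D3(BJ)/def2-SVP, and each other level here is a single point on those geometries.

So two questions are open. How high is the barrier at the level of the geometry? And what does each other level make of the same structures?

Unless something else is named, an energy here is an electronic energy at B3LYP-D3(BJ)/def2-SVP in the gas phase and a barrier is counted from the separated molecules. For the level of the geometry, the calculation gives a barrier of 12.6 kcal/mol in electronic energy above the separated molecules at B3LYP-D3(BJ)/def2-SVP in the gas phase. The step as a whole comes with a -41.7 kcal/mol reaction energy in electronic energy between the separate, relaxed molecules of the two sides at B3LYP-D3(BJ)/def2-SVP in the gas phase.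

Take the same functional with the second basis set, B3LYP-D3(BJ)/def2-TZVP. This single point gives a barrier of 16.2 kcal/mol in electronic energy above the separated molecules at B3LYP-D3(BJ)/def2-TZVP//B3LYP-D3(BJ)/def2-SVP in the gas phase. For the whole step there is a -34.0 kcal/mol reaction energy in electronic energy between the separate, relaxed molecules of the two sides at B3LYP-D3(BJ)/def2-TZVP//B3LYP-D3(BJ)/def2-SVP in the gas phase. Set against B3LYP-D3(BJ)/def2-SVP, B3LYP-D3(BJ)/def2-TZVP//B3LYP-D3(BJ)/def2-SVP raises the barrier, counted from the separated molecules, by 3.6 kcal/mol; both barriers are in electronic energy in the gas phase.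

Next comes B3LYP/def2-SVP, on the basis set of the geometry's level. Here the computed value is a barrier of 21.6 kcal/mol in electronic energy above the separated molecules at B3LYP/def2-SVP//B3LYP-D3(BJ)/def2-SVP in the gas phase. The two sides are separated by a -33.2 kcal/mol reaction energy in electronic energy between the separate, relaxed molecules of the two sides at B3LYP/def2-SVP//B3LYP-D3(BJ)/def2-SVP in the gas phase. Set against B3LYP-D3(BJ)/def2-SVP, B3LYP/def2-SVP//B3LYP-D3(BJ)/def2-SVP raises the barrier, counted from the separated molecules, by 9.0 kcal/mol; both barriers are in electronic energy in the gas phase.

Two other functionals remain, each with the second basis set. The first is M06-2X/def2-TZVP, where the calculation has a barrier of 19.7 kcal/mol in electronic energy above the separated molecules at M06-2X/def2-TZVP//B3LYP-D3(BJ)/def2-SVP in the gas phase. The same structures yield a -41.1 kcal/mol reaction energy in electronic energy between the separate, relaxed molecules of the two sides at M06-2X/def2-TZVP//B3LYP-D3(BJ)/def2-SVP in the gas phase. Set against B3LYP-D3(BJ)/def2-SVP, M06-2X/def2-TZVP//B3LYP-D3(BJ)/def2-SVP raises the barrier, counted from the separated molecules, by 7.1 kcal/mol; both barriers are in electronic energy in the gas phase.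

The last is PBE0-D3(BJ)/def2-TZVP, with a barrier of 13.3 kcal/mol in electronic energy above the separated molecules at PBE0-D3(BJ)/def2-TZVP//B3LYP-D3(BJ)/def2-SVP in the gas phase. Its value for the whole step is a -45.8 kcal/mol reaction energy in electronic energy between the separate, relaxed molecules of the two sides at PBE0-D3(BJ)/def2-TZVP//B3LYP-D3(BJ)/def2-SVP in the gas phase. Set against B3LYP-D3(BJ)/def2-SVP, PBE0-D3(BJ)/def2-TZVP//B3LYP-D3(BJ)/def2-SVP moves the barrier, counted from the separated molecules, by 0.7 kcal/mol: the two values count as about the same; both barriers are in electronic energy in the gas phase.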